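`C1CC([C:7](=[O:1])/[CH:4]=[CH:6]\[O:2][SiH3:8])C1`

In the reactant, O1 is a ketone oxygen on C7, and C7 also bears the cyclobutane ring. C7 is joined to C4, C4 is double-bonded to C6, and C6 holds O2, which carries the silyl group. The step as drawn is `C1CC([C:7](=[O:1])/[CH:4]=[CH:6]\[O:2][SiH3:8])C1>>C1CC(/[C:7]([O:1][SiH3:8])=[CH:4]/[CH:6]=[O:2])C1`.

The step drawn here, read from left to right, is a 1,5-shift of a silyl group between the two oxygens of a silyl enol ether of a 1,3-dicarbonyl compound.

O1-Si8 forms and O2-Si8 breaks. C7-C4 and C6-O2 each rise to a double bond, while O1-C7 and C4-C6 each drop to a single bond.

The forecaster pictured O1, C7, C4, C6, O2 and silicon as a ring already set up in the reactant. It pictured silicon as five-coordinate in the transition state, bridging both oxygens. It reasoned that silicon would tolerate such bridging easily and that the geometry would need little distortion. The forecaster judged the barrier from these points.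

For the reaction energy, the question would be which oxygen should carry the silyl group. The forecaster reasoned that a ketone carbonyl would be stronger than an aldehyde carbonyl. It argued that this should outweigh the gain from the more substituted double bond of the product. The forecaster thought the cyclobutyl group too weak a donor to reverse this. The product should then lie above the reactant.

Now for the energies. Barriers are counted from the reactant at its lowest located minimum; unless something else is named they are given in electronic energy, in the gas phase, at ωB97M-V/def2-TZVP//B3LYP-D3(BJ)/def2-SVP. The calculation finds a barrier in electronic energy above the reactant at its lowest located minimum at ωB97M-V/def2-TZVP//B3LYP-D3(BJ)/def2-SVP in the gas phase that comes to 5.5 kcal/mol. The blind forecast of 16.0 kcal/mol for the barrier in electronic energy above the reactant at its lowest located minimum at ωB97M-V/def2-TZVP//B3LYP-D3(BJ)/def2-SVP in the gas phase lies 10.5 kcal/mol over the calculated value.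

Next comes the zero-point correction, with a barrier in electronic energy with zero-point energy above the reactant at its lowest located minimum at ωB97M-V/def2-TZVP//B3LYP-D3(BJ)/def2-SVP in the gas phase that comes to 5.3 kcal/mol. Enthalpy brings a barrier in enthalpy above the reactant at its lowest located minimum at ωB97M-V/def2-TZVP//B3LYP-D3(BJ)/def2-SVP in the gas phase that comes to 4.7 kcal/mol. The free energy of activation is the free-energy gap between the saddle point and the reactant, the quantity that sets the rate of a step. The harmonic treatment yields a barrier in free energy (harmonic, 1 atm) above the reactant at its lowest located minimum at ωB97M-V/def2-TZVP//B3LYP-D3(BJ)/def2-SVP in the gas phase that comes to 6.4 kcal/mol. Treating the low modes after Grimme, the step shows a barrier in free energy (low modes after Grimme, 1 atm) above the reactant at its lowest located minimum at ωB97M-V/def2-TZVP//B3LYP-D3(BJ)/def2-SVP in the gas phase that comes to 6.0 kcal/mol. Changing the standard state brings a barrier in free energy (harmonic, 1 M) above the reactant at its lowest located minimum at ωB97M-V/def2-TZVP//B3LYP-D3(BJ)/def2-SVP in the gas phase that comes to 6.4 kcal/mol. The same change brings a barrier in free energy (low modes after Grimme, 1 M) above the reactant at its lowest located minimum at ωB97M-V/def2-TZVP//B3LYP-D3(BJ)/def2-SVP in the gas phase that comes to 6.0 kcal/mol.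

Now the same structures under other methods. On the geometries optimised at B3LYP-D3(BJ)/def2-SVP, the saddle point's and those of the minima on both sides, the barrier in electronic energy above the reactant at its lowest located minimum in the gas phase comes to 5.6 kcal/mol at B3LYP-D3(BJ)/def2-SVP, 5.9 kcal/mol at B3LYP-D3(BJ)/def2-TZVP, 7.3 kcal/mol at M06-2X/6-311+G(d,p), 6.1 kcal/mol at ωB97X-D/def2-SVP and 5.5 kcal/mol at ωB97M-V/def2-TZVP. Taking these in turn, set against B3LYP-D3(BJ)/def2-SVP, B3LYP-D3(BJ)/def2-TZVP//B3LYP-D3(BJ)/def2-SVP moves the barrier, counted from the reactant at its lowest located minimum, by 0.3 kcal/mol, which counts as about the same, both in electronic energy in the gas phase. Next, set against B3LYP-D3(BJ)/def2-SVP, ωB97X-D/def2-SVP//B3LYP-D3(BJ)/def2-SVP moves the barrier, counted from the reactant at its lowest located minimum, by 0.5 kcal/mol, which counts as about the same, both in electronic energy in the gas phase. Then, set against B3LYP-D3(BJ)/def2-SVP, M06-2X/6-311+G(d,p)//B3LYP-D3(BJ)/def2-SVP raises the barrier, counted from the reactant at its lowest located minimum, by 1.7 kcal/mol, both in electronic energy in the gas phase.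

Solvent comes in last. Going from the gas phase to a conductor-like polarizable continuum model of acetonitrile at B3LYP-D3(BJ)/def2-SVP, in electronic energy, lowers the barrier, counted from the reactant at its lowest located minimum, by 1.4 kcal/mol. The second model tells its own tale: going from the gas phase to the SMD (solvation model based on density) continuum model of acetonitrile at B3LYP-D3(BJ)/def2-SVP, in electronic energy, lowers the barrier, counted from the reactant at its lowest located minimum, by 1.6 kcal/mol. For the other solvent, going from the gas phase to a conductor-like polarizable continuum model of toluene at B3LYP-D3(BJ)/def2-SVP, in electronic energy, moves the barrier, counted from the reactant at its lowest located minimum, by 0.7 kcal/mol, which counts as about the same. With its second model, going from the gas phase to the SMD (solvation model based on density) continuum model of toluene at B3LYP-D3(BJ)/def2-SVP, in electronic energy, moves the barrier, counted from the reactant at its lowest located minimum, by 0.7 kcal/mol, which counts as about the same.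

Where does the step lead? The path ends with a reaction energy in electronic energy between the minima at the two ends of the path at ωB97M-V/def2-TZVP//B3LYP-D3(BJ)/def2-SVP in the gas phase that comes to 0.4 kcal/mol. The same path shows a reaction energy in electronic energy between the minima at the two ends of the path at B3LYP-D3(BJ)/def2-SVP in the gas phase that comes to 0.3 kcal/mol. The step also has a reaction energy in electronic energy between the separate, relaxed molecules of the two sides at ωB97M-V/def2-TZVP//B3LYP-D3(BJ)/def2-SVP in the gas phase that comes to -1.5 kcal/mol. The blind forecast of 2.0 kcal/mol for the reaction energy in electronic energy between the separate, relaxed molecules of the two sides at ωB97M-V/def2-TZVP//B3LYP-D3(BJ)/def2-SVP in the gas phase lies 3.5 kcal/mol over the calculated value.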